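Two bonds have to break in `C[C:2]1=[C:9](C#N)[C@H:6]2[C:8](C#N)=[CH:1][C@@H:10]1[CH2:5][CH2:3]2>>C[c:2]1[cH:10][cH:1][c:8](C#N)[cH:6][c:9]1C#N.[CH2:3]=[CH2:5]`, C10-C5 and C6-C3, and none has to be made between atoms that are apart in the reactant. The step drawn here, read from left to right, is a retro-Diels-Alder loss of an alkene from a bicyclooctadiene to an arene. The reactant `C[C:2]1=[C:9](C#N)[C@@H:6]2[CH2:3][CH2:5][C@H:10]1[CH:1]=[C:8]2C#N` has C6 and C10 as its bridgeheads, each carrying one hydrogen, and three bridges join them. One bridge consists of the methylene carbons C3 and C5, with C3 on C6 and C5 on C10. The second is the double bond between C9 and C2: C9 stands on C6 and carries a cyano group, and C2 stands on C10 and carries the methyl group. The third is the double bond between C8 and C1: C8 stands on C6 and carries the other cyano group, and C1 stands on C10 and carries a hydrogen. The two products are `C[c:2]1[cH:10][cH:1][c:8](C#N)[cH:6][c:9]1C#N`, a benzene ring made up of C2, C10, C1, C8, C6 and C9, and the ethene `[CH2:3]=[CH2:5]`, made up of C3 and C5. C3-C5 rises to a double bond. C10-C1, C10-C2, C8-C6 and C6-C9, single in the reactant, are bonds of the arene ring in the product, as are C1-C8 and C9-C2, double in the reactant. Electronic energies in the gas phase are used throughout; a reaction energy is the difference between the separate, relaxed molecules of the two sides; the two levels differ in how the energy is computed, not in the structures: the geometries are those of B3LYP-D3(BJ)/def2-SVP. For this step the calculation gives a reaction energy of 4.9 kcal/mol at B3LYP-D3(BJ)/def2-SVP and of 7.4 kcal/mol at ωB97M-V/def2-TZVP; the shift is +2.5 kcal/mol. For this class (174 counted steps), the shift has a median of +3.6 kcal/mol, eight of ten from +2.5 kcal/mol to +5.3 kcal/mol; this step is among those counted and lies at the lower end of that span. As to a further step of the class, the estimate of the reaction energy at ωB97M-V/def2-TZVP is the value at B3LYP-D3(BJ)/def2-SVP plus 3.6 kcal/mol, with a margin of 1.7 kcal/mol, as far as that span reaches from the median; it is the shift's spread that the margin measures: how near either level comes to the true value is another matter. Worked on this step, 4.9 kcal/mol plus 3.6 kcal/mol makes 8.5 kcal/mol; the value computed at ωB97M-V/def2-TZVP is 7.4 kcal/mol; the two values lie 1.1 kcal/mol apart, inside the margin; if the 3.6 kcal/mol is left out, the gap comes to 2.5 kcal/mol.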